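Which bonds have to be made and broken in `C/[N:1]=[CH:5]/[CH-:2][N+:8]#[C:7]c1cccc([N+](=O)[O-])c1>>C[n:1]1[cH:5][cH:2][n:8][c:7]1-c1cccc([N+](=O)[O-])c1`, and how much does the barrier of this step depend on the way it is calculated?

As drawn, from left to right, this step is a ring closure of a C-imidoyl nitrile ylide to an imidazole.

The bond to be made is C7-N1, and no bond breaks as drawn. To see where that new bond lies, walk along the reactant from its left end. N1 bears a methyl group and is joined by a double bond to C5, which carries one hydrogen. C5 is joined by a single bond to C2, which carries one hydrogen and the formal negative charge. C2 is joined by a single bond to N8, which holds the formal positive charge. N8 is joined by a triple bond to C7, and C7 carries a benzene ring with a nitro group in the meta position. N1 and C7 are therefore the two ends of an open chain of five atoms, and C7-N1 joins those ends.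

In the drawn product, C5-N1 drops to a single bond, C2-C5 rises to a double bond, and C7-N8 goes from a triple to a double bond. What is new is a five-membered imidazole ring. N1 now bears the methyl group and two ring bonds, C7 bears the nitrophenyl group and two ring bonds, and the formal charges on C2 and N8 are gone.

Geometries from B3LYP-D3(BJ)/def2-SVP; on them electronic energies in the gas phase, barriers from the reactant at its lowest located minimum.

+1.0 kcal/mol: by so much this step's barrier moves from B3LYP-D3(BJ)/def2-SVP, 1.9 kcal/mol, to ωB97M-V/def2-TZVP, 2.9 kcal/mol.

Over 77 steps of the class, computed alike, that change has a median of -0.5 kcal/mol; its middle eight tenths run from -1.1 kcal/mol to +1.0 kcal/mol: this step lies at the upper edge of that span.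

A small median move, -0.5 kcal/mol: the allowance is what to mind; for a next step computed alike, put the ωB97M-V/def2-TZVP barrier at the B3LYP-D3(BJ)/def2-SVP barrier plus the class's median, allowance 1.5 kcal/mol: eight of ten or more of the steps counted came within the allowance.

Before anything is added, this step's two barriers stand 1.0 kcal/mol apart; counting the median in, the sum is 1.4 kcal/mol, the distance 1.5 kcal/mol: within the allowance; on this step the median added makes the miss larger, not smaller.

This step is one of the 77 steps counted.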